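The drawing: `n1(c(=O)n(C(C)=C)c2ccccc12)C(=O)[C:4](=[CH2:7])C.[N:6]([CH2:2])(C)C>>[CH2:2]([CH2:7][C:4](C(n1c2ccccc2n(C(=C)C)c1=O)=O)C)[N:6](C)C`. The forecaster thought at once of a strongly nucleophilic radical that should draw its strength from the lone pair on N6 donating into the singly occupied orbital on C2. The change drawn is an addition of a carbon radical to the methylene carbon of an alkene that bears a carbonyl group.

As drawn, C7 is the methylene carbon of the methacryloyl group, and C4 carries the methyl group and the carbonyl. C2 is the radical carbon, bonded to N6. C7-C2 forms, C7-C4 falls to a single bond, and C4 is the radical carbon of the product. The isopropenyl group on the other ring nitrogen is drawn the same on both sides.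

The forecaster judged the alkene to be electron-poor and more electrophilic than in an ordinary amide. It reasoned that a nitrogen shared with the benzimidazolone ring should donate little to the acyl carbonyl. The forecaster expected attack at the unsubstituted C7 and a tertiary radical at C4 stabilised by its methyl group and the carbonyl. It reasoned that the polar match between radical and alkene should lower the barrier. The forecaster assumed that the partners, once gathered, would have paid the large entropy cost of meeting. It expected the tighter transition state to add some free energy through lost soft modes. For the forming bond, the forecaster pictured an early transition state with C7 and C2 well apart. It reasoned that strong exothermicity should stretch that distance slightly further.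

Both geometries and energies were obtained with a neural network potential named OrbMol v2. The zero is the partners' complex, in gas-phase free energy (1 atm, 298 K, Grimme's treatment of low modes).

How high is the step? The computation returns a barrier of 3.1 kcal/mol. The blind guess of 6.0 kcal/mol for the barrier ended up 2.9 kcal/mol too high. The start is one located arrangement of the partners, in one conformer, which need not be the lowest.

And the energy of the whole step? Computed, it comes to a reaction energy of -20.4 kcal/mol, from one end of the path to the other.

Then the bonds, read in three pictures of the step. The alkene bond shows a C7-C4 distance of 1.33 Å at the path's start, C7-C4 at 1.35 Å at the transition state and C7-C4 at 1.48 Å at the end of the path. The bond between the radical carbon and its nitrogen shows N6-C2 at 1.37 Å at the reactant end of the path, N6-C2 at 1.36 Å at the transition state and N6-C2 at 1.44 Å at the product end. The new bond shows C7-C2 of length 1.56 Å in the path's last minimum and C7-C2 at 2.61 Å at the saddle point. The forecast of 2.42 Å for C7-C2 ended up 0.19 Å too short. The potential was trained to match ωB97M-V in def2-TZVPD.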